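`[H]/[N:9]=[CH:1]/[CH:4](O)[CH:3](C)[CH:5]=C`

Start with what you can read off the drawing. The nitrogen N9 bears one hydrogen and is double-bonded to C1, which carries one hydrogen of its own: that is an imine. Next to C1 stands C4, a carbon with a hydroxyl group and one hydrogen. C4 is bonded to C3, which bears a methyl group and one hydrogen, and C3 is bonded to C5, the inner carbon of a vinyl group. C5 holds the hydrogen H5 and is double-bonded to a terminal methylene. The step as drawn is `[H]/[N:9]=[CH:1]/[CH:4](O)[CH:3](C)[CH:5]=C>>C=[C:5]=[CH:3]C.O/[CH:4]=[CH:1]\[NH2:9]`. By its class are meant the steps of two public data sets, computed anew, that share its pattern of bonds formed, broken and changed in order between the same elements.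

What has to happen to get from one molecule to two? The chain must come apart, and the place is between the carbons bearing the hydroxyl and methyl groups: C3-C4 breaks. Where does H5 go? It passes from carbon to nitrogen: C5-H5 breaks and N9-H5 forms. That leaves three bonds whose order changes. C3-C5 rises to a double bond, C4-C1 rises to a double bond, and N9-C1 drops to a single bond. At the saddle point of this step the reacting atoms form a ring of six atoms: N9, C1, C4, C3, C5 and H5.

And what is new in the products? One is `C=[C:5]=[CH:3]C`, an allene: C5 now carries two double bonds and no hydrogen, while C3 keeps its methyl group. The other is `[NH2:9]/[CH:1]=[CH:4]\O`, an enol with an amino group: its new carbon-carbon double bond joins C4, which keeps the hydroxyl group, to C1, and N9 now bears two hydrogens.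

The geometries come from B3LYP-D3(BJ)/def2-SVP; the barriers, electronic energies in the gas phase, count from the minimum at the reactant end of the path. Between M06-2X/def2-TZVP and ωB97M-V/def2-TZVP this step's barrier moves by +2.3 kcal/mol: from 66.0 kcal/mol to 68.3 kcal/mol. Of its class 41 steps are computed alike: for them that move has a median of +1.7 kcal/mol, and eight of ten lie between +0.6 kcal/mol and +2.3 kcal/mol: this step lies at the upper edge of that span. The barrier at M06-2X/def2-TZVP with the class's median added came within 1.1 kcal/mol of the barrier at ωB97M-V/def2-TZVP in eight of ten or more of these steps: allow for as much on a next step of the class. For this step too the sum came within the allowance: 67.7 kcal/mol, 0.6 kcal/mol from its barrier at ωB97M-V/def2-TZVP; with nothing added the two barriers lie 2.3 kcal/mol apart; this step is one of the 41 steps counted.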